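A: Start with `O[O:2][C:4](CC[C:8](O)=[O:1])=[CH2:5]`. C4 carries the hydroperoxy group through O2, a double bond to the terminal carbon C5, and a chain of two methylene groups that ends at the carboxyl carbon C8. C8 bears a hydroxyl group and the carbonyl oxygen O1. H5 is one of the hydrogens on C5.

B: And the product?

A: `O[O:2][C:8](O)(CC[C:4]#[CH:5])[OH:1]`. The hydroperoxy group now sits on C8, O1 carries the former H5, C8-O1 has dropped to a single bond, and C4 and C5 are joined by a triple bond. So C8-O2 forms, O1-H5 forms, C4-O2 breaks and C5-H5 breaks. The reacting atoms C8, O2, C4, C5, H5 and O1 make a ring of six atoms at the transition state.

B: What would someone say who sees only these drawings?

A: The forecaster reasoned that both ends of the product are costly and that the step should run strongly uphill. From that it concluded that the transition state would be late.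

B: And the sequence of the bond changes?

A: The forecaster thought that O2 could reach C8 easily across the short chain. The hydrogen was expected to have a poor geometry for its transfer to O1 and should lag. The forecaster pictured C4-O2 changing before C5-H5, and it expected a path in two stages, oxygen migration and then hydrogen transfer.

B: And the height?

A: The forecaster mistakenly argued that two pi bonds are lost with nothing to compensate (in fact only the C8-O1 pi bond is lost, and C4-C5 gains one), and it expected a very high barrier.

B: Then let us walk the path. Conventions, please.

A: For the energies, the level is B3LYP-D3(BJ)/def2-SVP in the gas phase and the energies are given in electronic energy, unless something else is named; a barrier is counted from the minimum at the reactant end of the path. For the bonds, the bond orders are of Wiberg's kind, in the IAO basis.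

B: Where do the four bonds stand at the start of the stretch? I would look at the distance from O2 to C8 and at how remote H5 is from O1.

A: In the calculation, at 1% of the stretch of the path in which the bonds change the electronic energy at B3LYP-D3(BJ)/def2-SVP in the gas phase is 27.0 kcal/mol above the minimum at the reactant end of the path, with C8-O2 at 2.12 Å (bond order 0.11), O1-H5 at 2.80 Å (0.00), C5-H5 at 1.09 Å (0.94), C4-O2 at 1.47 Å (0.93).

B: Next I would look near the top, at the two bonds to H5 and the two bonds to O2.

A: There, at 76% of that stretch the energy is 93.3 kcal/mol, with C8-O2 at 1.58 Å (bond order 0.69), O1-H5 at 1.43 Å (0.33), C5-H5 at 1.29 Å (0.49), C4-O2 at 2.19 Å (0.21).

B: Where is the transition state relative to that point?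

A: Close by: the transition state comes at 72% of the stretch of the path in which the bonds change.

B: How does its position rate, judged by the bonds?

A: On that question, the blind forecast that the transition state would be late does not hold: judged by how far the bond changes have come, the transition state is central.

B: Now the sequence. What does the oxygen pair do relative to the hydrogen pair?

A: The forecast that C4-O2 would change before C5-H5 along the path holds: along the path C5-H5 lags behind C4-O2. For the two bonds to hydrogen, along the path C5-H5 and O1-H5 change together.

B: Does that amount to separate stages?

A: As to the shape of the path, the blind forecast that the path would run in two stages does not hold: along the path the bonds change in one stage.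

B: That leaves the height of the climb.

A: The saddle point stands for a 94.2 kcal/mol barrier in electronic energy above the minimum at the reactant end of the path at B3LYP-D3(BJ)/def2-SVP in the gas phase. A single-point energy on the same geometries yields a 94.8 kcal/mol barrier in electronic energy above the minimum at the reactant end of the path at ωB97M-V/def2-TZVP//B3LYP-D3(BJ)/def2-SVP in the gas phase.

B: And set against what was said from the drawings?

A: For the barrier, the blind forecast of 65.0 kcal/mol for the barrier in electronic energy above the minimum at the reactant end of the path at B3LYP-D3(BJ)/def2-SVP in the gas phase was 29.2 kcal/mol too low.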